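`[RhH2+:6]<-1<-2(<-[P:1](c3ccccc3)(c3ccccc3)CC[P:4]2(c2ccccc2)c2ccccc2)(<-[OH]C)<-[CH2:2]=[CH:5]1C/N=C(\n1c(cc(n1)C(OC)=O)C)c1ccccc1`

What stays the same on both sides of this step is the whole tail and the outer ligand frame: the pyrazole ring with its methyl group and methyl ester, the phenyl group on the carbon that carries the doubly bonded nitrogen, the methylene joining that nitrogen to C5, the phenyl groups on P1 and P4, and the unnamed hydride on Rh6. Here is the step you asked about: `[RhH2+:6]<-1<-2(<-[P:1](c3ccccc3)(c3ccccc3)CC[P:4]2(c2ccccc2)c2ccccc2)(<-[OH]C)<-[CH2:2]=[CH:5]1C/N=C(\n1c(cc(n1)C(OC)=O)C)c1ccccc1>>[RhH+:6]<-1([C@H:5](C/N=C(/c2ccccc2)n2c(C)cc(n2)C(=O)OC)[CH3:2])(<-[OH]C)<-[P:1](CC[P:4]1(c1ccccc1)c1ccccc1)(c1ccccc1)c1ccccc1`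

What happens here is an insertion of an alkene into one rhodium-hydrogen bond of a cationic dihydride. In the starting complex Rh6 holds bis(diphenylphosphino)ethane and methanol. Rh6 also holds H6 and, side-on, the alkene C2-C5. C2 starts as the end methylene of that alkene and finishes as a methyl group on C5, while C5 finishes on Rh6 by a single bond, with its configuration drawn. C2-H6 forms, and Rh6-H6 and Rh6-C2 pass into an agostic contact. The whole is a singly charged cation, treated without a counterion. Behind energies and structures stands the neural network potential OrbMol v2.

The drawing leaves several things open, and questions are the best way in. Where does the alkene sit before anything moves? At the start the alkene is already lined up with the bond from Rh6 to H6. Does the metal lose all contact with C2 and H6 at the end? At the end H6 and C2 are held by Rh6 in an agostic contact that is not drawn. Were other arrangements around the metal tried? Forms with the ligands rearranged were not computed.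

Now follow the shape across the three points. How far does H6 drift from the metal on the way? Rh6-H6 moves from 1.58 Å in the reactant form to 1.62 Å in the transition state and to 1.86 Å in the product form. Does the metal keep its grip on C2 at the top? Rh6-C2 runs from 2.29 Å through 2.24 Å at the saddle point to 2.32 Å. How does H6 swing towards C5? The angle C5-Rh6-H6 is about 100° in the reactant form, about 80° at the transition state and 69° in the product form. What becomes of the alkene link? C5-C2 goes from 1.37 Å in the reactant form to 1.42 Å at the saddle point and to 1.49 Å in the product form. How sure is the new bond at the top? No length is given for C2-H6 in the transition state, where the method is less sure. And once the hydrogen has arrived? C2-H6 is 1.18 Å in the product form. How firmly does the metal hold C5? At the transition state Rh6-C5 is 2.15 Å, in the product form 2.06 Å. Do the phosphorus atoms feel any of this? Rh6-P1 is 2.25 Å in the reactant form, 2.30 Å in the transition structure and 2.35 Å in the product form, and Rh6-P4 goes from 2.38 Å through 2.33 Å at the transition state to 2.24 Å.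

Then come the energies. OrbMol v2 approximates ωB97M-V/def2-TZVPD; a small network trained at this level on like steps corrected its electronic energies. Electronic energies hold no zero-point energy, and a hydrogen moves in this step. Gas-phase electronic energy is meant, counted from the starting form. The insertion costs a barrier that comes to 7.9 kcal/mol. The path was traced from a single starting conformer. Counted from the start, the final form is 2.5 kcal/mol higher. That end form faces an activation barrier of 5.4 kcal/mol for the way back. Just this step of the cycle was computed.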